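What sits on the reacting atoms in `c1cc(C(/[CH:9]=[CH:7]/c2ccc3c(c2)CCO3)=O)ccc1SC.[CH:1]1C[CH:3]=[CH:2][CH:5]=1>>C1Cc2cc([C@H:7]3[C@@H:9]([C@H:1]4C[C@@H:3]3[CH:2]=[CH:5]4)C(c3ccc(SC)cc3)=O)ccc2O1`? C9 and C7 are the two carbons of the alkene in the substrate. C9 carries the carbonyl group, and beyond that carbonyl lies a benzene ring with a methylthio group. C7 carries a benzene ring fused to a ring that holds an oxygen. In the cyclopentadiene, C3 and C1 are the ends of the diene, and a methylene carbon bridges them.

Which bonds have to change? Two bonds form: C7-C3 and C9-C1. C9-C7 becomes a single bond, as do C3-C2 and C5-C1, and C2-C5 rises to a double bond.

Read left to right, the step is a Diels-Alder reaction.

How should the two new bonds compare at the saddle point? The forecaster reasoned that the carbonyl on C9 would polarize the alkene and leave C7 the more electrophilic end. The forecaster reasoned that the ring oxygen on the aryl group at C7 would push electron density into the enone and reduce its electrophilicity. The forecaster thought that the methylthio group would likewise weaken the activation. The forecaster concluded that C7-C3 would be shorter than C9-C1 at the saddle point and that the gap would be moderate.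

How high should the barrier be? The forecaster judged that the disubstituted alkene would lose extended conjugation on both sides. It reasoned that the large aryl surfaces would hold the two partners in close contact in the reactant and that part of this contact should be lost at the saddle point. The forecaster concluded that this loss would raise the barrier. Energies and structures are those of the neural network potential OrbMol v2. The potential was built to copy ωB97M-V with def2-TZVPD. Energies and geometries both include a correction from a small network taught on similar steps at the potential's target DFT level.

Now the transition state itself, which shows lengths of 2.09 Å for C7-C3 and 2.30 Å for C9-C1 in the transition structure. The guess of 2.12 Å for C7-C3 was 0.03 Å too long. The forecast of 2.38 Å for C9-C1 turned out 0.08 Å too long.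

How far have the bonds changed there? GFN2-xTB yielded the Wiberg bond orders and the charges. The new bonds show a bond order of 0.39 for C7-C3 in the transition structure and a bond order of 0.27 for C9-C1. The alkene shows a bond order of 1.39 for C9-C7. The diene carbons show a bond order of 1.42 for C3-C2, a bond order of 1.41 for C2-C5 and a bond order of 1.47 for C5-C1.

Which partner gives electrons? The cyclopentadiene has given up electron density at the transition state, and the substrate has taken up electron density at the saddle point.

What does the step cost? The scale is gas-phase electronic energy, from the two partners' complex. The calculation yields an activation barrier of 19.2 kcal/mol. The blind guess of 20.0 kcal/mol for the barrier turned out 0.8 kcal/mol too high. The start is one located arrangement of the partners, in one conformer, which need not be the lowest.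

Where does the step finish? For the product, the computed figure is a reaction energy that comes to -17.8 kcal/mol between the path's two minima. The carbonyl group on the alkene lies under the diene (endo), and the other approach is not told here.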